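Two bonds have to be made in `C1C[N+:7]([O-:4])=[CH:2]C1.CN(C)C(=O)C[C:1]#[CH:3]>>CN(C)C(=O)C[C:1]1=[CH:3][O:4][N:7]2CCC[C@H:2]21`: the new bonds are C2-C1 and O4-C3. C2-N7 is drawn double on the left and drops to a single bond on the right. C1-C3 is drawn as a triple bond on the left and as a double bond on the right. O4 and N7 carry the formal charges on the left, and the right-hand structure has none.

The step drawn here, read from left to right, is a 1,3-dipolar cycloaddition of a nitrone to an alkyne.

Take the partners one at a time, as you would on the bench. The nitrone is a five-membered ring. N7 carries O4, C2 carries one hydrogen, and three methylene groups complete the ring. In the alkyne, C3 is the end that carries a hydrogen, and C1 carries a methylene group that leads on to the dimethylamide group. On the right, C3 is bonded to O4, and C1, the carbon with the side chain, is bonded to C2. The product has two five-membered rings that share one bond. The new ring runs through C1, C3, O4, N7 and C2, and C2 is a stereocentre as drawn.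

Now for the calculation. Bond orders are Wiberg bond orders in the IAO basis. Unless the sentence names something else, read every energy as electronic energy at B3LYP-D3(BJ)/def2-SVP in the gas phase and every barrier as measured from the complex of the two partners.

Follow the path from the reactant end, watching the gap between C2 and C1 and the gap between O4 and C3. The point at 2% of the stretch of the path in which the bonds change has an electronic energy at B3LYP-D3(BJ)/def2-SVP in the gas phase of 7.6 kcal/mol above the complex of the two partners, with 2.71 Å for C2-C1 (bond order 0.05), 2.45 Å for O4-C3 (0.07).

How high does the path go? The top of the climb comes out as a barrier of 17.5 kcal/mol in electronic energy above the complex of the two partners at B3LYP-D3(BJ)/def2-SVP in the gas phase. The second figure for that top is a barrier of 21.0 kcal/mol in electronic energy above the complex of the two partners at ωB97M-V/def2-TZVP//B3LYP-D3(BJ)/def2-SVP in the gas phase.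

Where on the path does that top stand? 42% of the stretch of the path in which the bonds change lies before the transition state. How far have C2-C1 and O4-C3 come by then? The two forming bonds have made 33% of their change in bond order at the transition state, on average: by that measure (under 40% early, over 60% late) it is early; where it lies on the way, in per cent of the stretch, is another measure.

Do C2-C1 and O4-C3 change together, or one after the other? Along the path C2-C1 and O4-C3 change together. Which of the two is further along at the transition state? At the transition state, C2-C1 and O4-C3 are about equally far along. And at what point on the stretch does each reach the midpoint of its change? C2-C1 is half changed at 54% of the stretch of the path in which the bonds change, and O4-C3 is half changed at 56% of that stretch.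

Now C2-C1 and O4-C3 on the far side of the transition state. The point at 74% of the stretch of the path in which the bonds change has an electronic energy at B3LYP-D3(BJ)/def2-SVP in the gas phase of 0.8 kcal/mol below the complex of the two partners, with 1.86 Å for C2-C1 (bond order 0.76), 1.69 Å for O4-C3 (0.78). The point at 74% of that stretch is not the path's end: its energy stands 38.1 kcal/mol above the minimum at the product end of the path. The step has a reaction energy of -38.9 kcal/mol in electronic energy between the minima at the two ends of the path at B3LYP-D3(BJ)/def2-SVP in the gas phase.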